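The (methoxycarbonyl)methyl member is drawn as `COC(=O)C[N+:9](=[CH2:3])[B-:5](F)(F)[CH2:4]/[CH:2]=[CH:6]/C>>COC(=O)C[N:9]([CH2:3][C@H:6](C)[CH:2]=[CH2:4])[B:5](F)F`, the cyclopropyl member as `C/[CH:6]=[CH:2]/[CH2:4][B-:5](F)(F)[N+:9](C1CC1)=[CH2:3]>>C[C@H:6]([CH2:3][N:9](C1CC1)[B:5](F)F)[CH:2]=[CH2:4]`. The two reactions drawn here belong to one class: read from left to right, each is a transfer of the allyl group from boron to the imine carbon within the adduct of an allylborane with an imine, over a ring of six, giving an aminoborane.

The single change between the two structures is the group on N9: a (methoxycarbonyl)methyl group in the (methoxycarbonyl)methyl member, a cyclopropyl group in the cyclopropyl member. Each reactant is an overall neutral adduct with two formal charges. N9 carries the positive charge and is double-bonded to the methylene carbon C3. B5 carries the negative charge and is bonded to N9, to two fluorine atoms and to the methylene carbon C4. C4 is attached to C2, C6-C2 is a trans double bond, and C6 bears a methyl group. In both reactions, C6-C3 forms and C4-B5 breaks. In the same step, C6-C2 drops to a single bond, C2-C4 rises to a double bond, and N9-C3 drops to a single bond. The ring of six consists of C3, N9, B5, C4, C2 and C6. The varied group stands on N9, a ring atom bonded to C3, an end of the new bond, and to B5, an end of the broken one. In each product, N9 bears the varied group, the difluoroboryl group containing B5, and C3. C3 is joined to C6, which carries the methyl group and a vinyl group made up of C2 and C4.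

Either member's barrier starts from the reactant at its lowest located minimum; both levels use one set of geometries, optimised at B3LYP-D3(BJ)/def2-SVP; no lower barrier is named where the two lie within 1.0 kcal/mol; all barriers here are electronic energies in the gas phase. Each member's transition state is a boat; the chair paths are not compared here. At B3LYP-D3(BJ)/def2-SVP, the (methoxycarbonyl)methyl member has a barrier of 12.1 kcal/mol and the cyclopropyl member one of 11.8 kcal/mol; at 0.3 kcal/mol apart the two are too close to call. For the (methoxycarbonyl)methyl member the barrier at B3LYP-D3(BJ)/def2-TZVP is 14.2 kcal/mol, for the cyclopropyl member it is 13.0 kcal/mol: the cyclopropyl member has the lower barrier, by 1.2 kcal/mol. Between B3LYP-D3(BJ)/def2-SVP and B3LYP-D3(BJ)/def2-TZVP the two barriers move by +2.1 kcal/mol (the (methoxycarbonyl)methyl member) and +1.2 kcal/mol (the cyclopropyl member); the gap, the cyclopropyl member's barrier less the (methoxycarbonyl)methyl member's, goes from -0.3 kcal/mol to -1.2 kcal/mol: a move of 0.9 kcal/mol. With 213 pairs of 158 reactions of this class counted, by size, the median move is 1.4 kcal/mol for a barrier and 0.2 kcal/mol for a gap, and eight gaps of ten move by 0.4 kcal/mol or less; the order that is called at B3LYP-D3(BJ)/def2-SVP, in 136 pairs, stands at B3LYP-D3(BJ)/def2-TZVP in 128, is turned round in none and is too close to call in 8; the class's count takes in this pair too. As for a further pair of this class, the gap at B3LYP-D3(BJ)/def2-TZVP is estimated as the gap at B3LYP-D3(BJ)/def2-SVP, plus or minus 0.4 kcal/mol in eight cases of ten; a single barrier is another matter: its median move, 1.4 kcal/mol, is at least twice the gap's, 0.2 kcal/mol; how true either level is lies outside these numbers. This pair's gap moves by 0.9 kcal/mol, beyond the allowance of 0.4 kcal/mol; at B3LYP-D3(BJ)/def2-SVP the two are too close to call; at B3LYP-D3(BJ)/def2-TZVP the cyclopropyl member has the lower barrier.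

How often such an estimate holds was counted on some computed cases of the class; for further cases it may hold less often.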